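The bonds to make and break in `c1ccc(-c2cnc[c:1]([N:7]=[N+:5]=[N-:9])[n:2]2)nc1>>c1ccc(-c2cnc[c:1]3[n:7][n:5][n:9][n:2]23)nc1` are quick to list: N2-N9 forms, and no bond is drawn as breaking. N2 stands in the pyrazine ring right next to C1, and C1 carries the azide through N7, with N5 in the middle of the chain and N9 at its end. N5 bears the formal positive charge and N9 the formal negative one. Joining N9 to N2 closes a ring through C1, N7 and N5. The product keeps the pyridine ring and the pyrazine ring and gains a new five-membered ring with four nitrogens in it. N2 is shared between that new ring and the pyrazine ring. C1-N7 gains double-bond character on the way across, and N5-N9 goes down in computed order. The step drawn here, read from left to right, is an azide-tetrazole ring closure.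

How high is the barrier to this closure? How far does that number differ from level to level, for this one saddle point? And where does the product stand against the azide at each level? The saddle point and the minima on both sides were optimised at B3LYP-D3(BJ)/def2-SVP, and every other level here is a single point on those geometries.

What follows is electronic energy at B3LYP-D3(BJ)/def2-SVP in the gas phase, with each barrier counted from the reactant at its lowest located minimum, wherever nothing else is named. The closure has a barrier of 21.4 kcal/mol above the reactant at its lowest located minimum, in electronic energy at B3LYP-D3(BJ)/def2-SVP in the gas phase. Removing the dispersion term from that level gives a barrier of 22.5 kcal/mol above the reactant at its lowest located minimum, in electronic energy at B3LYP/def2-SVP//B3LYP-D3(BJ)/def2-SVP in the gas phase. With the dispersion term back in and the basis set swapped, the step has a barrier of 18.2 kcal/mol above the reactant at its lowest located minimum, in electronic energy at B3LYP-D3(BJ)/6-31G(d)//B3LYP-D3(BJ)/def2-SVP in the gas phase. Three further levels share one basis set and differ in functional. The first of them gives a barrier of 24.2 kcal/mol above the reactant at its lowest located minimum, in electronic energy at M06-2X/def2-TZVP//B3LYP-D3(BJ)/def2-SVP in the gas phase. The second gives a barrier of 20.3 kcal/mol above the reactant at its lowest located minimum, in electronic energy at PBE0-D3(BJ)/def2-TZVP//B3LYP-D3(BJ)/def2-SVP in the gas phase. The third gives a barrier of 22.7 kcal/mol above the reactant at its lowest located minimum, in electronic energy at ωB97X-D/def2-TZVP//B3LYP-D3(BJ)/def2-SVP in the gas phase.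

Now the far end of the path, the fused product against the azide. The level of the geometry has a 4.2 kcal/mol reaction energy between the reactant and the product, each at its lowest located minimum, in electronic energy at B3LYP-D3(BJ)/def2-SVP in the gas phase. Removing the dispersion term gives a 5.5 kcal/mol reaction energy between the reactant and the product, each at its lowest located minimum, in electronic energy at B3LYP/def2-SVP//B3LYP-D3(BJ)/def2-SVP in the gas phase. The swapped basis set gives a 0.5 kcal/mol reaction energy between the reactant and the product, each at its lowest located minimum, in electronic energy at B3LYP-D3(BJ)/6-31G(d)//B3LYP-D3(BJ)/def2-SVP in the gas phase. From the three levels that share a basis set, the first gives a 1.5 kcal/mol reaction energy between the reactant and the product, each at its lowest located minimum, in electronic energy at M06-2X/def2-TZVP//B3LYP-D3(BJ)/def2-SVP in the gas phase. The second gives a -1.3 kcal/mol reaction energy between the reactant and the product, each at its lowest located minimum, in electronic energy at PBE0-D3(BJ)/def2-TZVP//B3LYP-D3(BJ)/def2-SVP in the gas phase. The third gives a 0.5 kcal/mol reaction energy between the reactant and the product, each at its lowest located minimum, in electronic energy at ωB97X-D/def2-TZVP//B3LYP-D3(BJ)/def2-SVP in the gas phase.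

Back to the barrier, with each level set against the level of the geometry, in the same order. Start with the dispersion term: at B3LYP-D3(BJ)/def2-SVP, in electronic energy, the D3(BJ) dispersion term lowers the barrier, counted from the reactant at its lowest located minimum, by 1.1 kcal/mol. Then comes the swapped basis set: with B3LYP-D3(BJ)/def2-SVP as the reference, B3LYP-D3(BJ)/6-31G(d)//B3LYP-D3(BJ)/def2-SVP gives a barrier, counted from the reactant at its lowest located minimum, that is 3.2 kcal/mol lower, in electronic energy in the gas phase. For the first of the three levels that share a basis set, with B3LYP-D3(BJ)/def2-SVP as the reference, M06-2X/def2-TZVP//B3LYP-D3(BJ)/def2-SVP gives a barrier, counted from the reactant at its lowest located minimum, that is 2.8 kcal/mol higher, in electronic energy in the gas phase. For the second of the three, with B3LYP-D3(BJ)/def2-SVP as the reference, PBE0-D3(BJ)/def2-TZVP//B3LYP-D3(BJ)/def2-SVP gives a barrier, counted from the reactant at its lowest located minimum, that is 1.1 kcal/mol lower, in electronic energy in the gas phase. For the third, with B3LYP-D3(BJ)/def2-SVP as the reference, ωB97X-D/def2-TZVP//B3LYP-D3(BJ)/def2-SVP gives a barrier, counted from the reactant at its lowest located minimum, that is 1.3 kcal/mol higher, in electronic energy in the gas phase.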